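Look at the left-hand structure and you see a benzene ring with a nitro group on one carbon and, meta to it, a chain of three carbons: `O=[N+]([O-])c1cccc(/[CH:4]=[CH:3]/[CH2:7][O:6][C:2]#[N:1])c1>>O=[N+]([O-])c1cccc([C@H:4]([N:1]=[C:2]=[O:6])[CH:3]=[CH2:7])c1`. As drawn, from left to right, this step is a [3,3]-sigmatropic rearrangement of an allylic cyanate or thiocyanate to an isocyanate or isothiocyanate.

What sits at each end of that chain? C4 is the carbon bonded to the benzene ring, and it carries one hydrogen. C3 carries one hydrogen as well, and C3-C4 is a double bond, drawn trans. C7 is a methylene carbon, and it carries O6. And what is on O6? The cyano group: O6 is bonded to C2, and C2 is joined to N1 by a triple bond. So the six reacting atoms stand in the sequence N1, C2, O6, C7, C3, C4, and the two ends of that sequence, N1 and C4, share no bond in the reactant.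

Which bonds change? The O6-C7 bond breaks, and a new N1-C4 bond forms. On the oxygen side, C2-O6 rises to a double bond, while N1-C2 goes from a triple bond to a double bond. On the carbon side, C7-C3 rises to a double bond, and C3-C4 drops to a single bond. The nitro group and the benzene ring take part in none of these changes. Where is there a ring of reacting atoms? At the saddle point, where these six atoms form a ring of six.

What is new in the product? C4 now bears an isocyanate group through N1 and a terminal vinyl group made of C3 and C7, and it is drawn as a stereocentre.

In this class one molecule passes through the saddle point; level, geometries and harmonic frequencies: B3LYP-D3(BJ)/def2-SVP, gas phase; both barriers count from the reactant at its lowest located minimum. Vibrations keep half a quantum each even at absolute zero: the zero-point energy; its change on the way to the saddle point goes into the barrier. In electronic energy 13.4 kcal/mol, with zero-point energy 12.0 kcal/mol: this reaction's correction comes to -1.4 kcal/mol. Over 168 counted reactions of the class: a median of -0.9 kcal/mol, -1.4 kcal/mol to -0.6 kcal/mol for four in five. What to try on a further reaction of the class: take off 0.9 kcal/mol, allow a margin of 0.5 kcal/mol; at least four cases in five stayed inside that. Here: 12.5 kcal/mol with the median correction, 12.0 kcal/mol by the calculation: 0.5 kcal/mol apart, inside the margin.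

How often such an estimate holds was counted on some computed cases of the class; for further cases it may hold less often.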